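Let us start with what is drawn. The reactant `CNC(=O)[CH:1]1[O:5][NH:3]1` holds a ring of three atoms: the carbon C1, the oxygen O5 and the nitrogen N3, which carries a hydrogen. C1 also carries a hydrogen and, next to it, the carbonyl carbon of an amide group whose nitrogen bears a methyl group. Now we look at the product, `CN/C([O-])=[CH:1]\[NH+:3]=[O:5]`. The small ring is gone: C1-O5 breaks, and O5 stays attached to N3 alone. N3-O5 rises to a double bond, N3 takes a formal positive charge, the amide carbon-oxygen bond drops to a single bond, and the amide oxygen takes a formal negative charge. In the drawing C1 is now doubly bonded to the former carbonyl carbon. At the saddle point the reacting atoms C1, N3 and O5 form a ring of three atoms.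

So only one bond is cut, and we have two things to ask. How high is the barrier for opening this ring? And how does that number differ once we put other levels on the same saddle point and its two minima?

Before any energy goes on the board we fix our convention: the level is B3LYP-D3(BJ)/def2-SVP in the gas phase and the energies are given in electronic energy, unless something else is named; a barrier is counted from the minimum at the reactant end of the path. For the ring opening at the geometry's own level we write down a 41.8 kcal/mol barrier in electronic energy above the minimum at the reactant end of the path at B3LYP-D3(BJ)/def2-SVP in the gas phase. The energy between the two ends we note as a reaction energy in electronic energy between the minima at the two ends of the path at B3LYP-D3(BJ)/def2-SVP in the gas phase that comes to -18.0 kcal/mol.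

Next we take the neighbouring name, a single point on those geometries, and it yields a 42.3 kcal/mol barrier in electronic energy above the minimum at the reactant end of the path at B3LYP/def2-SVP//B3LYP-D3(BJ)/def2-SVP in the gas phase. As for the shift, going from B3LYP-D3(BJ)/def2-SVP to B3LYP/def2-SVP//B3LYP-D3(BJ)/def2-SVP, in electronic energy in the gas phase, moves the barrier, counted from the minimum at the reactant end of the path, by 0.5 kcal/mol, which counts as about the same. Its companion number is a reaction energy in electronic energy between the minima at the two ends of the path at B3LYP/def2-SVP//B3LYP-D3(BJ)/def2-SVP in the gas phase that comes to -17.5 kcal/mol.

Then comes the third level, again as single points, with a 46.5 kcal/mol barrier in electronic energy above the minimum at the reactant end of the path at ωB97M-V/def2-TZVP//B3LYP-D3(BJ)/def2-SVP in the gas phase. Beside it stands a reaction energy in electronic energy between the minima at the two ends of the path at ωB97M-V/def2-TZVP//B3LYP-D3(BJ)/def2-SVP in the gas phase that comes to -9.0 kcal/mol. For the barrier against our starting level, going from B3LYP-D3(BJ)/def2-SVP to ωB97M-V/def2-TZVP//B3LYP-D3(BJ)/def2-SVP, in electronic energy in the gas phase, raises the barrier, counted from the minimum at the reactant end of the path, by 4.6 kcal/mol.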